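What sits on and next to the reacting atoms in `CC[C:7]1=[C:2](Cl)[CH2:1][S:3](=O)(=O)[CH2:4]1>>CC[C:7]([C:2](Cl)=[CH2:1])=[CH2:4].O=[S:3]=O`? On the left stands a five-membered ring of four carbons and one sulfur. S3 carries two doubly bonded oxygens, and its two ring neighbours are C1 and C4. Each of these two carbons is a methylene, with hydrogens as its only substituents. Next to C1 stands C2, which bears a chlorine. Next to C4 stands C7, which bears an ethyl group. C2 and C7 are joined by the one carbon-carbon double bond of the ring.

So the two carbons bonded to sulfur carry the same atoms themselves and differ one position further on: chlorine on the side of C1, the ethyl group on the side of C4.

As drawn, from left to right, this step is a cheletropic loss of sulfur dioxide from a 3-sulfolene to a diene.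

Which bonds to sulfur are lost? C1-S3 breaks, and C4-S3 breaks. Those are the two bonds that break, and S3 leaves with both of its oxygens. No bond forms between atoms that were apart in the ring.

What then becomes of the four ring carbons? C1-C2 rises to a double bond. C7-C4 rises to a double bond. C2-C7 drops to a single bond. The carbons C1, C2, C7 and C4 now make an open chain with a double bond at each end, and C1 and C4 are its two methylene ends.

What stays where it was? The chlorine remains on C2 and the ethyl group remains on C7, so these substituents end on the two inner carbons of the chain, side by side. The hydrogens remain on C1 and C4. The two products are the diene `C=C(Cl)C(=C)CC` and sulfur dioxide `O=S=O`.

That settles the structures and leaves the path. At which point between this ring and its two products does the saddle point lie, how does that place go with the reaction energy, and does this step go with its class?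

A bond's progress is the share made of its change in Wiberg bond order from end to end of the path; the energies, electronic, in the gas phase, at B3LYP-D3(BJ)/def2-SVP, count from the minimum at the reactant end of the path. This step's barrier is 20.2 kcal/mol and its reaction energy +2.4 kcal/mol. The saddle point has C1-S3 at 2.23 Å (bond order 0.39) and C4-S3 at 2.41 Å (bond order 0.30).

On the mean the two breaking bonds have come 55% of their way at the saddle point; the 408 steps of its class computed alike show a median of 54%, eight of ten between 50% and 58%: this step lies inside that span. These steps split at their median reaction energy, +1.1 kcal/mol: the half with the lower reaction energies has its saddle points at a median of 54%, the other half at 55%: in this class the two halves do not part clearly; this step is of the half with the higher reaction energies. Beside two other classes computed alike, from the most downhill on, each with its median reaction energy and the median of how far the bonds have come at its saddle points: a retro-Diels-Alder loss of dinitrogen from the bicyclic adduct of an azine and an alkene, 196 steps: -35.2 kcal/mol, 39%; a 1,3-dipolar cycloaddition of an azide to an alkene, 434 steps: -21.0 kcal/mol, 35%; this step's class, 408 steps: +1.1 kcal/mol, 54%. The def2-SVP basis is too small for the bonds of oxidised sulfur. With the geometries unchanged, a better level, ωB97M-V/def2-TZVP, gives this step a barrier of 35.3 kcal/mol and a reaction energy of +15.8 kcal/mol. At ωB97M-V/def2-TZVP the median reaction energy for this step's class would be about +14 kcal/mol in place of +1.1 kcal/mol.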